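Which bonds have to be made and broken in `CC(C)[C:9]1=[CH:5][C@:4]2(C)[N:6]=[N:10][C@H:8]1[N:1]=[N:3]2>>CC(C)[c:9]1[cH:8][n:10][n:6][c:4](C)[cH:5]1.[N:1]#[N:3]`?

The step drawn here, read from left to right, is a retro-Diels-Alder loss of dinitrogen from the bicyclic adduct of an azine and an alkyne.

C4-N3 and N1-C8 break. No two atoms that are unbonded in the reactant are bonded in the products.

What is the reactant? It is a single bicycle of three six-membered rings. C4 and C8 are its bridgeheads, joined by three bridges of two atoms each. One bridge runs from C4 through N3 and N1 to C8, with a double bond between the two nitrogens. A second runs through N6 and N10, again with a double bond between the nitrogens. The third runs through C5 and C9, with a double bond between the carbons.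

What sits at the reacting atoms? C4 carries a methyl group and C8 a hydrogen. N1 and N3 carry nothing beyond their ring bonds. C9, the neighbour of C8, carries an isopropyl group, and C5, the neighbour of C4, carries a hydrogen.

What is new in the products? N1 and N3 form dinitrogen, a separate molecule with a triple bond. The other product is a single six-membered ring, a pyridazine. Its ring runs through C4, C5, C9, C8, N10 and N6. C4 now has three neighbours: C5, N6 and the methyl carbon. C8 has C9, N10 and its hydrogen.

In the steps of this class one molecule passes through the saddle point; either barrier is a height above the reactant at its lowest located minimum; energies, harmonic frequencies and geometries are from B3LYP-D3(BJ)/def2-SVP, the gas ideal, 1 atm, 298.15 K.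

A Gibbs free energy of activation adds to the electronic barrier the changes in zero-point energy, thermal enthalpy and, times minus the temperature, entropy.

This step shows 1.4 kcal/mol as electronic barrier and 0.3 kcal/mol in free energy, hence a correction of -1.1 kcal/mol.

Taken alone the entropy term amounts to -0.2 kcal/mol; with one molecule, translation is kept and rotation nearly so, and what changes is vibration.

53 steps of the class are counted: their median correction is -0.8 kcal/mol, and four of five run from -1.0 kcal/mol to -0.7 kcal/mol; this step's correction lies under that range.

Expect a further step's barrier in free energy to be its electronic barrier less 0.8 kcal/mol, with a margin of 0.2 kcal/mol, as in at least four of five counted steps of the class.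

1.4 kcal/mol less 0.8 kcal/mol leaves 0.6 kcal/mol; computed: 0.3 kcal/mol; the gap, 0.3 kcal/mol, lies outside the margin.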